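The first thought on seeing these structures would go to the ring on the left and to the pair of nitrogen atoms inside it. The step as drawn is `CC(C)(C)[C:3]1=[C:6](Cl)[CH2:7][N:5]=[N:9][CH2:8]1>>CC(C)(C)[C:3]([C:6](Cl)=[CH2:7])=[CH2:8].[N:5]#[N:9]`. As drawn, from left to right, this step is a retro-Diels-Alder loss of dinitrogen from a 3,6-dihydropyridazine to a diene. The reactant is a six-membered ring. Reading round it, C3 is bonded to C6, C6 to C7, C7 to N5, N5 to N9, N9 to C8, and C8 back to C3. C3 bears the tert-butyl group and C6 bears the chlorine atom. C7 and C8 are methylene carbons, each joined to one nitrogen atom. The ring holds two double bonds, C6-C3 and N9-N5. On the right of the arrow the ring is gone: C7-N5 and C8-N9 break. N9-N5 rises to a triple bond in dinitrogen. C7-C6 and C3-C8 each rise to a double bond, and C6-C3 drops to a single bond. The organic product is a diene with the chlorine atom and the tert-butyl group on its inner carbons.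

The forecaster reasoned that the loss of so stable a fragment as dinitrogen would make the step strongly exothermic. The forecaster concluded that the transition state should come early, with the ring still recognisably cyclic. It expected the two carbon-nitrogen bonds to be stretched only moderately at that point. The forecaster judged that a ring of this kind should shed dinitrogen with ease. The forecaster inferred a barrier of moderate height from that thought. The forecaster argued that the tert-butyl group on C3 would push C8-N9 somewhat ahead as C8 swung outward. The forecaster thought the chlorine on C6 would help the new double bond to C7 only mildly. C7-N5 was expected to lag a little and to stay the shorter of the two bonds.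

The calculation has four things to settle in turn: the motion that opens the ring, the two carbon-nitrogen lengths, the bond orders round the ring, and the energies. The motion that opens the ring has a single imaginary frequency of 547i cm-1. C7-N5 makes up 49% of the stretching of the two breaking bonds in the imaginary mode, and C8-N9 makes up 51% of the stretching of the two breaking bonds in the imaginary mode.

Now the lengths. The ring starts out with C7-N5 measuring 1.50 Å at the reactant end of the path. The same bond then stands at C7-N5 measuring 1.84 Å at the transition state. The forecast of 2.08 Å for C7-N5 came out 0.24 Å too long. The other carbon-nitrogen bond opens with C8-N9 measuring 1.50 Å at the reactant end of the path. It then stands at C8-N9 measuring 1.85 Å at the transition state. The forecast of 2.18 Å for C8-N9 came out 0.33 Å too long. C7-N5 at the transition state, 1.84 Å, and C8-N9, 1.85 Å, are about the same.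

A second measure comes next. Charges are IAO charges and bond orders are Wiberg bond orders in the IAO basis, at B3LYP-D3(BJ)/def2-SVP. The two breaking bonds stand at C7-N5 with a bond order of 0.57 at the transition state and C8-N9 with a bond order of 0.57. The bonds of the carbon frame and the nitrogen pair come in at C7-C6 with a bond order of 1.30, C3-C8 with a bond order of 1.28 and N9-N5 with a bond order of 2.37. Between C3 and C6 the calculation has C6-C3 with a bond order of 1.48. C7-N5 has made 40% of its change in bond order, and C8-N9 has made 41% of its change in bond order. The two breaking bonds have made 40% of their change in bond order on average. The blind forecast that the transition state would be early does not hold: the transition state is central. C8-N9 and C7-N5 are about equally far along at the transition state. The path runs in one stage, and along the path C8-N9 and C7-N5 change together.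

On the nitrogen side, the charges are N5 with a charge of -0.09 e at the reactant end of the path and N5 with a charge of -0.06 e at the transition state. On the carbon side, the comparison runs from C7 with a charge of -0.19 e at the reactant end of the path to C7 with a charge of -0.22 e at the transition state.

The energies remain. The level is PBE0-D3(BJ)/def2-TZVP//B3LYP-D3(BJ)/def2-SVP in the gas phase and the energies are given in enthalpy, unless something else is named; a barrier is counted from the minimum at the reactant end of the path. Across the whole step the calculation arrives at a -29.3 kcal/mol reaction energy in enthalpy between the minima at the two ends of the path at PBE0-D3(BJ)/def2-TZVP//B3LYP-D3(BJ)/def2-SVP in the gas phase. Last comes the height of the climb. With the saddle point and the minima on both sides kept as optimised at B3LYP-D3(BJ)/def2-SVP, the barrier in enthalpy above the minimum at the reactant end of the path in the gas phase comes to 9.8 kcal/mol at B3LYP-D3(BJ)/def2-SVP, 8.2 kcal/mol at B3LYP-D3(BJ)/def2-TZVP, 11.8 kcal/mol at M06-2X/def2-TZVP, 13.9 kcal/mol at ωB97X-D/def2-TZVP and 12.5 kcal/mol at PBE0-D3(BJ)/def2-TZVP. The blind forecast of 25.0 kcal/mol for the barrier in enthalpy above the minimum at the reactant end of the path at PBE0-D3(BJ)/def2-TZVP//B3LYP-D3(BJ)/def2-SVP in the gas phase came out 12.5 kcal/mol too high. For steps of this kind the more reliable ωB97M-V/def2-TZVP puts the reaction energy about 9 kcal/mol lower than PBE0-D3(BJ)/def2-TZVP does, which would make it about -38 kcal/mol in enthalpy for this step.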